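`C1C[N+:9]([O-:5])=[CH:8]C1.c1cncc(C[C:6]#[CH:4])c1`

I have two reactions in front of me. Both start from the same cyclic partner, `C1C[N+:9]([O-:5])=[CH:8]C1`. It is a five-membered ring. N9 carries a formal plus charge, O5 a formal minus charge, and N9 is double-bonded to C8. Both reactions also bring a terminal alkyne. C4 is its end carbon, C6 its inner carbon, and C6 carries a methylene.

Here is the pyridyl reaction as drawn: `C1C[N+:9]([O-:5])=[CH:8]C1.c1cncc(C[C:6]#[CH:4])c1>>c1cncc(C[C:6]2=[CH:4][C@H:8]3CCC[N:9]3[O:5]2)c1`. Here is the ester reaction: `C1C[N+:9]([O-:5])=[CH:8]C1.COC(=O)CC[C:6]#[CH:4]>>COC(=O)CC[C:6]1=[CH:4][C@H:8]2CCC[N:9]2[O:5]1`. The same bonds are drawn in both. C8-C4 forms. O5-C6 forms. C8-N9 drops to a single bond, and C4-C6 drops from a triple to a double bond. The atoms C4, C6, O5, N9 and C8 end up in a new five-membered ring.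

Now the one change. On that methylene, one reaction has a 3-pyridyl group and the other a (methoxycarbonyl)methyl group. C6 is a reacting atom, and the methylene is bonded to it. The varied group itself stands one atom removed from C6.

I have three questions. What does this change do to the barrier? Does it reach the two new bonds at the transition state? Does it reach the end of the step?

I take the barrier now. Here the level is ωB97M-V/def2-TZVP//B3LYP-D3(BJ)/def2-SVP in the gas phase, energies are told in electronic energy and a barrier is measured from the separated molecules, save where something else is named. In the calculation, going from the (methoxycarbonyl)methyl member to the 3-pyridyl member lowers the barrier in electronic energy above the separated molecules at ωB97M-V/def2-TZVP//B3LYP-D3(BJ)/def2-SVP in the gas phase by 1.1 kcal/mol, from 10.4 kcal/mol to 9.3 kcal/mol.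

On to the transition states, each with its ring of five reacting atoms. I start at C6, the reacting atom beside the methylene. How long is O5-C6 there? Then I go to C8-C4, the other new bond. How long is that one? And how far has each bond come? I need a scale for that: bond orders are Wiberg bond orders in the IAO basis, at B3LYP-D3(BJ)/def2-SVP. Setting the two members side by side, the two members are about the same in the C8-C4 distance, the O5-C6 distance, the mean share of their change in bond order that the two forming bonds have made and the synchronicity, all at the transition state.

Where on the path does the saddle point stand? The transition state is early in both members.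

Then the end of the step. Both products hold the new five-membered ring. The reaction energy in electronic energy between the separate, relaxed molecules of the two sides at ωB97M-V/def2-TZVP//B3LYP-D3(BJ)/def2-SVP in the gas phase for the (methoxycarbonyl)methyl member, -52.6 kcal/mol, and that for the 3-pyridyl member, -52.8 kcal/mol, are about the same.

One comparison remains. What happens to the two barriers when the energies come from the geometry calculation itself? The barrier in electronic energy above the separated molecules at B3LYP-D3(BJ)/def2-SVP in the gas phase for the (methoxycarbonyl)methyl member, 3.9 kcal/mol, and that for the 3-pyridyl member, 3.9 kcal/mol, are about the same.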